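How high is the barrier for this step, and how does its transition state look?

Start with what the forecaster could see. It could see the drawn structures, the bonds that change, the level, the medium and the question, and it could see no number of the calculation. You have the same drawing in front of you: `CS[C:7](=[S:8])[O:3][C:1](C)(CC(=O)C(F)(F)F)[CH3:4]>>CS[C:7]([SH:8])=[O:3].C[C:1](CC(=O)C(F)(F)F)=[CH2:4]`. As drawn, from left to right, this step is a Chugaev elimination.

Read it slowly with me, atom by atom. C1 carries O3, the methyl carbon C4, a second methyl group and a chain that runs through a ketone to a trifluoromethyl group. With three carbons on it, C1 is tertiary. O3 is joined to C7, and C7 holds S8 by a double bond and also carries a second sulfur with its methyl group. H4 is one of the hydrogens on C4. As drawn, H4-S8 forms, while H4-C4 and C1-O3 break. C4-C1 rises to a double bond, O3-C7 rises to a double bond, and C7-S8 drops to a single bond.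

What would somebody make of that drawing with no computer at hand? The forecaster pictured S8 swinging toward H4 in a six-membered cyclic transition state. The forecaster reasoned that tertiary C1 should stabilise the positive charge building on it, and that the carbon-oxygen bond should be quite stretched. The forecaster judged sulfur a soft and large acceptor, so the hydrogen transfer should be under way with H4-S8 still elongated relative to its final length. The forecaster expected the tertiary C1 to place the barrier toward the low end of its range. It guessed a figure for the barrier and a distance each for C1-O3 and H4-S8, and it expected a central transition state.

Now to what the calculation gives. The level is PBE0-D3(BJ)/def2-TZVP//B3LYP-D3(BJ)/def2-SVP in the gas phase, the energies are given in electronic energy and a barrier is counted from the reactant at its lowest located minimum, unless something else is named. Take the two ends of the step to begin with: between them the calculation places a 13.6 kcal/mol reaction energy at PBE0-D3(BJ)/def2-TZVP//B3LYP-D3(BJ)/def2-SVP in the gas phase, in electronic energy, between the separate, relaxed molecules of the two sides. Next comes the height of the saddle point. On the geometries optimised at B3LYP-D3(BJ)/def2-SVP, the saddle point's and those of the minima on both sides, the barrier in electronic energy above the reactant at its lowest located minimum in the gas phase comes to 28.4 kcal/mol at B3LYP-D3(BJ)/def2-SVP, 39.4 kcal/mol at M06-2X/def2-TZVP, 31.7 kcal/mol at PBE0-D3(BJ)/def2-SVP, 34.8 kcal/mol at ωB97X-D/def2-TZVP and 32.2 kcal/mol at PBE0-D3(BJ)/def2-TZVP. The blind forecast of 30.0 kcal/mol for the barrier in electronic energy above the reactant at its lowest located minimum at PBE0-D3(BJ)/def2-TZVP//B3LYP-D3(BJ)/def2-SVP in the gas phase lies 2.2 kcal/mol under the calculated value.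

Now walk around the ring at that saddle point, beginning with the carbon-oxygen bond. The optimised structures have a C1-O3 distance of 1.46 Å at the reactant end of the path and then a C1-O3 distance of 2.19 Å at the transition state. The forecast of 2.00 Å for C1-O3 is 0.19 Å shorter than the calculated value.

Cross over to the sulfur. The computed path ends with an H4-S8 distance of 1.36 Å at the product end of the path, while the saddle point has an H4-S8 distance of 1.92 Å at the transition state. The forecast of 1.65 Å for H4-S8 is 0.27 Å shorter than the calculated value.

That leaves the bond that H4 is leaving, which goes from an H4-C4 distance of 1.10 Å at the reactant end of the path to an H4-C4 distance of 1.20 Å at the transition state. The dihedral across C4-C1 comes to an angle H4-C4-C1-O3 of 8° at the transition state.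

Bond orders are Wiberg bond orders in the IAO basis and charges are IAO charges, at B3LYP-D3(BJ)/def2-SVP. With that settled, how far has each bond come? The bond order of C1-O3 at the transition state, 0.22, is smaller than that of H4-C4, 0.65. On the forming side stands H4-S8 with a bond order of 0.26 at the transition state. The heavy-atom bonds of the ring show C4-C1 with a bond order of 1.26, O3-C7 with a bond order of 1.48 and C7-S8 with a bond order of 1.33.

Look at two atoms of the ring as well. At O3 the calculation has a charge of -0.31 e on O3 at the reactant end of the path and then a charge of -0.49 e on O3 at the transition state. At S8 the pair is a charge of -0.21 e on S8 at the reactant end of the path and then a charge of -0.22 e on S8 at the transition state.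

Now the course of the path. The path runs in one stage. Along the path C1-O3 changes before H4-S8, and along the path H4-C4 lags behind C1-O3. Along the path H4-C4 and H4-S8 change together.

Finally, put each bond's progress into words of percent. C1-O3 has made 74% of its change in bond order at the transition state. H4-S8 has made 26% of its change in bond order, and H4-C4 has made 32% of its change in bond order. On average the three forming and breaking bonds stand at 44% of their change in bond order, with a synchronicity of 0.66 at the transition state. As for the look of the saddle point, the blind forecast that the transition state would be central holds: this is a central transition state.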